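I begin with the drawing: `CCO[C:1]([CH-:10][N+:8]#[C:4]C)=[C:6](C)[CH3:3]>>CCO/[C:1](=[CH:10]/[N:8]=[CH:4]/C)[C:6](C)=[CH2:3]`. C1 carries the ethoxy group. It is joined to C10 on one side and by a double bond to C6 on the other. C6 carries two methyl groups, and one of them is C3, the carbon that holds H3. C10 bears the formal minus charge and N8 the formal plus charge. N8 is triply bonded to C4, and C4 carries a methyl group.

The step drawn here, read from left to right, is a [1,6] shift of hydrogen from a methyl group, cis to the dipole on the far carbon of the vinyl group, to the nitrile carbon of a C-vinyl nitrile ylide, giving a 2-azatriene.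

I commit to the bookkeeping. H3-C3 breaks and H3-C4 forms. C3-C6 rises to a double bond. C1-C10 rises to a double bond. C6-C1 drops to a single bond. N8-C4 drops to a double bond. The drawn product has no formal charges.

Three things stay open. How high is the saddle point? From which starting point do I count it? How far does the number move when I keep the geometries and change the level?

I fix my terms: the setting, unless another is named: electronic energy, ωB97M-V/def2-TZVP//B3LYP-D3(BJ)/def2-SVP, the gas phase, with a barrier measured from the reactant at its lowest located minimum.

For this saddle point the calculation gives an 18.2 kcal/mol barrier in electronic energy above the reactant at its lowest located minimum at ωB97M-V/def2-TZVP//B3LYP-D3(BJ)/def2-SVP in the gas phase.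

Now the starting point. The path has a minimum of its own at the reactant end, so I count again from there. The same saddle point then stands at a 16.3 kcal/mol barrier in electronic energy above the minimum at the reactant end of the path at ωB97M-V/def2-TZVP//B3LYP-D3(BJ)/def2-SVP in the gas phase.

Next I turn to the level. On the geometries optimised at B3LYP-D3(BJ)/def2-SVP, the saddle point's and those of the minima on both sides, the barrier in electronic energy above the reactant at its lowest located minimum in the gas phase comes to 14.2 kcal/mol at B3LYP-D3(BJ)/def2-SVP, 15.6 kcal/mol at B3LYP/6-31G(d), 12.8 kcal/mol at PBE0-D3(BJ)/def2-SVP and 18.2 kcal/mol at ωB97M-V/def2-TZVP.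

I take the shifts one at a time. Set against B3LYP-D3(BJ)/def2-SVP, B3LYP/6-31G(d)//B3LYP-D3(BJ)/def2-SVP raises the barrier, counted from the reactant at its lowest located minimum, by 1.4 kcal/mol; both barriers are in electronic energy in the gas phase.

Then the other one: set against B3LYP-D3(BJ)/def2-SVP, PBE0-D3(BJ)/def2-SVP//B3LYP-D3(BJ)/def2-SVP lowers the barrier, counted from the reactant at its lowest located minimum, by 1.4 kcal/mol; both barriers are in electronic energy in the gas phase.

Last, I look at where the step leads, which is `[CH2:3]=[C:6](C)/[C:1](=[CH:10]\[N:8]=[CH:4]\C)OCC`, with the former H3 now on C4.

The step shows a reaction energy of -17.2 kcal/mol in electronic energy between the minima at the two ends of the path at B3LYP-D3(BJ)/def2-SVP in the gas phase.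

It also shows a reaction energy of -22.3 kcal/mol in electronic energy between the minima at the two ends of the path at ωB97M-V/def2-TZVP//B3LYP-D3(BJ)/def2-SVP in the gas phase.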